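`[BH3-:6][NH3+:5].COC[C:2](c1ccccc1)=[O:7]>>[BH2:6][NH2:5].COC[C@@H:2](c1ccccc1)[OH:7]`

`[BH3-:6][NH3+:5].c1ccc([C:2](C2CC2)=[O:7])cc1>>[BH2:6][NH2:5].c1ccc([C@@H:2](C2CC2)[OH:7])cc1`

The two reactions shown share their class: either one, taken from left to right as drawn, is a transfer of two hydrogens from an amine borane to a carbonyl group.

One group is swapped between the two reactions: the methoxymethyl member carries a methoxymethyl group on C2, and the cyclopropyl member carries a cyclopropyl group there. C2 is an atom whose bonds change, and the swapped group is attached directly to it on both the left-hand and the right-hand side. In the methoxymethyl member, a methylene carbon joins C2, and the ether oxygen stands further off, bonded to that methylene carbon. The cyclopropyl group is a three-membered carbon ring. In the cyclopropyl member, one ring carbon joins C2, and the other two ring carbons stand further off.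

For both members, the left-hand side holds the amine borane, with three hydrogens each on B6 and N5, a minus charge drawn on B6 and a plus charge on N5. Beside it stands a ketone, with C2 double-bonded to O7. The right-hand side holds a neutral molecule with two hydrogens each on B6 and N5, beside an alcohol. The right-hand side has two bonds that the left-hand side lacks: C2-H6 and O7-H5. Two bonds are gone: B6-H6 and N5-H5. C2-O7 drops to a single bond.

Either member's reaction energy is a difference between the separate, relaxed molecules of the two sides: right-hand side less left-hand side; only the kind of energy changes; level and medium stay B3LYP-D3(BJ)/def2-SVP and the gas phase; the structures of reactants and products were optimised once, at B3LYP-D3(BJ)/def2-SVP, and their harmonic frequencies come from that level too; two reaction energies within 1.0 kcal/mol of each other are too close to call; otherwise the more negative one is named as the lower; in the free energies the temperature is 298.15 K and each molecule is an ideal gas at 1 atm. The reaction energies in electronic energy are -18.1 kcal/mol (the methoxymethyl member) and -13.1 kcal/mol (the cyclopropyl member): a difference of 5.0 kcal/mol, and the methoxymethyl member lies lower. Taken in free energy, the reaction energy is -17.0 kcal/mol in the methoxymethyl member's case and -11.9 kcal/mol in the cyclopropyl member's: a difference of 5.1 kcal/mol, and the methoxymethyl member lies lower. Run the cyclopropyl member's reaction forwards and the methoxymethyl member's backwards, on paper: the energy of that exchange is the cyclopropyl member's reaction energy less the methoxymethyl member's. From electronic energy to free energy, +1.1 kcal/mol is the shift of the methoxymethyl member's reaction energy and +1.2 kcal/mol that of the cyclopropyl member's; the difference between the two changes by 0.1 kcal/mol, from +5.0 kcal/mol to +5.1 kcal/mol. The count for this class covers 271 pairs built from 249 reactions: by size, reaction energies shift by 2.0 kcal/mol in the median and differences change by 0.4 kcal/mol; eight in ten differences change by no more than 0.8 kcal/mol; ranking is possible in electronic energy for 198 pairs: in free energy the ranking comes out the same in 184, opposite in none, too close to call in 14; this pair was itself counted. Looking ahead to the next pair of this class, take the difference as it stands in electronic energy and use that value in free energy: eight pairs out of ten stay within 0.8 kcal/mol; of the 198 ranked pairs the ranking survives in 184; the 0.4 kcal/mol of a difference compares with 2.0 kcal/mol for a reaction energy on its own: at least double; the 0.8 kcal/mol reflects how the differences scatter, not how accurate the harmonic treatment is. The rule, applied to this pair, misses by 0.1 kcal/mol, within the 0.8 kcal/mol allowed; and the methoxymethyl member keeps the lower reaction energy from electronic energy to free energy.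

How often such an estimate holds was counted on some computed cases of the class; for further cases it may hold less often.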